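The forecaster pictured the four reacting atoms as a four-centre array and expected that arrangement to be electronically unfavourable.

Before going on with that reasoning, the structures, for my own reference. The reactant `O=[C:2]1CC[CH2:4][CH2:1]1` is a five-membered cyclic ketone. C2 is the carbonyl carbon, C1 is the ring methylene group next to it, and C4 is the ring carbon beyond C1, carrying H4. The product `O=[CH:2]CC[CH:4]=[CH2:1]` is an open chain in which C2 is an aldehyde carbon that bears the former H4, while C4 and C1 form the terminal alkene. Between the two drawings C2-C1 breaks, C4-H4 breaks, C2-H4 forms, and C4-C1 rises to a double bond. At the transition state C2, C1, C4 and H4 make a ring of four atoms.

For the barrier, the forecaster reasoned that the transition state would look like an acyl and alkyl radical pair. It reasoned that the cost of breaking the carbon-carbon bond next to a carbonyl group homolytically should set the scale. The forecaster thought a closed-shell saddle point of this type would lie near or slightly above that radical-pair energy. Zero-point energy was expected to take something off, since the forecaster reasoned that a carbon-hydrogen stretch would be lost.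

For C2-C1 the forecaster expected a bond largely broken at the saddle point. Its reason: the forecaster argued that the acyl carbon would have to swing toward H4 while the two-carbon chain kept it tethered. For C4-H4 the forecaster expected only a moderate stretch. It reasoned that hydrogen abstraction by an acyl radical from the position beside a radical centre should be strongly downhill from the radical-pair region. On the look of the transition state, the forecaster concluded that a carbon-carbon bond largely cleaved and a hydrogen in flight would make it late.

The data set of Grambow, Pattanaik and Green reports no path followed down from this saddle point; it checked that the motion of the imaginary mode fits the bonds that change. The saddle point and the energies at ωB97X-D3/def2-TZVP are the set's: electronic energies with zero-point energy in the gas phase, each side as the set optimised it. Ours, at B3LYP-D3(BJ)/def2-SVP on the set's geometries, are the bond orders (Wiberg, IAO basis), the IAO charges and any energy named at that level.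

The ring bond is the item to check now. The optimised ketone has C2-C1 measuring 1.52 Å in the reactant. The saddle point geometry has C2-C1 measuring 1.75 Å at the transition state. On this carbon-carbon distance: the forecast of 2.40 Å for C2-C1 came out 0.65 Å too long.

Next the bond to hydrogen that breaks. The ketone shows C4-H4 measuring 1.09 Å in the reactant, and the saddle point shows C4-H4 measuring 1.70 Å at the transition state. The forecast of 1.25 Å for C4-H4 came out 0.45 Å too short.

The new bond to the carbonyl carbon belongs beside it. The computed saddle point has C2-H4 measuring 1.24 Å, against C2-H4 measuring 1.11 Å in the product. Side by side: C2-H4 at the transition state, 1.24 Å, is shorter than C4-H4, 1.70 Å.

Now the bond orders. The saddle point carries a bond order of 0.64 for C2-C1 at the transition state, a bond order of 0.20 for C4-H4 and a bond order of 0.63 for C2-H4. The fourth changing bond shows a bond order of 1.22 for C4-C1. Expressed as shares of each bond's change: C2-C1 has made 34% of its change in bond order, C4-H4 has made 79% of its change in bond order, and C2-H4 has made 70% of its change in bond order. At the transition state, C4-H4 is further along than C2-C1, and at the transition state, C2-H4 is further along than C2-C1. On average the three forming and breaking bonds stand at 61% of their change in bond order at the transition state. The same analysis gives a synchronicity of 0.78 at the transition state. As to where the saddle point stands between the two sides: the blind forecast that the transition state would be late holds: the saddle point is late.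

A short note on charges, reactant beside saddle point for each atom. For the transferred hydrogen the calculation assigns a charge of 0.12 e on H4 in the reactant and a charge of 0.05 e on H4 at the transition state. For the carbon that gives it up there is a charge of -0.24 e on C4 in the reactant and a charge of -0.01 e on C4 at the transition state. For the carbonyl carbon that takes it there is a charge of 0.39 e on C2 in the reactant and a charge of 0.27 e on C2 at the transition state.

Energies go at the bottom of these notes. The ring opening comes with a reaction energy that comes to 24.5 kcal/mol. The way back has a reverse barrier above the product that comes to 67.2 kcal/mol. The forward direction has a barrier above the reactant that comes to 91.7 kcal/mol. And for its height, the blind forecast of 86.0 kcal/mol for the barrier came out 5.7 kcal/mol too low.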